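In `FC(F)(F)[C:8]#[N+:1][S-:6].C[CH:5]=[O:7]>>C[C@@H:5]1[C:8](C(F)(F)F)=[N:1][S:6][O:7]1` the bonds to be made are C8-C5 and S6-O7, and no single bond has to be broken outright. The step drawn here, read from left to right, is a 1,3-dipolar cycloaddition of a nitrile sulfide to a carbonyl group. This way round is one of two ways in which these two partners could add; calculation alone does not settle which way such partners take in an experiment. The nitrile sulfide `FC(F)(F)[C:8]#[N+:1][S-:6]` has three reacting atoms in a row: C8 is triply bonded to N1, N1 bears the formal positive charge, and the terminal S6 bears the formal negative charge. C8 also carries a trifluoromethyl group. The carbonyl partner `C[CH:5]=[O:7]` is acetaldehyde, in which C5 carries a methyl group and a hydrogen and is double-bonded to O7. The two ends of the nitrile sulfide, C8 and S6, pair up with the two ends of the carbonyl group: C8 bonds to C5, and S6 bonds to O7. C5-O7 drops to a single bond, while C8-N1 is drawn triple on the left and double on the right. The product `C[C@H:5]1[O:7][S:6][N:1]=[C:8]1C(F)(F)F` holds a new five-membered ring of C5, C8, N1, S6 and O7 and has no formal charges. C5, now bonded to both O7 and C8 and still carrying its methyl group and hydrogen, is a stereocentre. The geometries come from B3LYP-D3(BJ)/def2-SVP; the barriers, electronic energies in the gas phase, count from the separated molecules. The barrier of this step: 15.0 kcal/mol at M06-2X/def2-TZVP; 13.4 kcal/mol at ωB97M-V/def2-TZVP; the move, -1.6 kcal/mol. The moves of 52 steps computed alike in its class have the median -1.9 kcal/mol; eight of ten are found in the span from -2.4 kcal/mol to -1.4 kcal/mol: this step lies inside that span. On a next step computed alike the M06-2X/def2-TZVP barrier and the class's median together estimate the barrier that ωB97M-V/def2-TZVP would give, allowance 0.5 kcal/mol: among the steps counted the allowance covered eight of ten or more. Left as they are, this step's two barriers are 1.6 kcal/mol apart; the median puts the sum at 13.1 kcal/mol, a distance of 0.3 kcal/mol: within the allowance. The 52 steps counted do not include this step.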